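What can I read off this drawing of a nitrile ylide meeting an imine, atom by atom?

Start with the groups that sit on the reacting atoms, in the step as drawn: `O=[N+]([O-])c1ccc([C:1]#[N+:5][CH2-:7])cc1.C[N:6]=[CH2:9]>>C[N:6]1[CH2:7][N:5]=[C:1](c2ccc([N+](=O)[O-])cc2)[CH2:9]1`. The step drawn here, read from left to right, is a 1,3-dipolar cycloaddition of a nitrile ylide to an imine.

Take the left side, and the nitrile ylide to begin with. Its reacting part is a chain of three atoms: C1, N5 and C7. C1 carries a benzene ring with a nitro group in the para position, and it bears no hydrogen. N5 stands in the middle of the chain with the formal positive charge; it is triple-bonded to C1 and single-bonded to C7. C7 is a methylene end with two hydrogens and the formal negative charge.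

The imine is a small molecule. Its nitrogen, N6, carries a methyl group and is double-bonded to C9, a methylene end with two hydrogens.

On the right stands one molecule, a five-membered ring of two nitrogen atoms and three carbon atoms. Two bonds are new. C1-C9 forms between the carbon that bears the benzene ring and the methylene carbon of the imine. C7-N6 forms between the methylene end of the ylide and the nitrogen that bears the methyl group. C9-N6 drops to a single bond. The triple bond of the ylide is drawn as a double bond in the product, the one double bond of the ring, and the formal charges on N5 and C7 are gone. N6 is now bonded to three carbon atoms: the methyl carbon, C7 and C9.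

A reaction energy is the difference between the separate, relaxed molecules of the two sides; the geometries come from B3LYP-D3(BJ)/def2-SVP and stay the same at both levels; the energies are electronic, in the gas phase. At B3LYP-D3(BJ)/def2-SVP this step's reaction energy is -65.1 kcal/mol; at B3LYP-D3(BJ)/def2-TZVP it is -59.3 kcal/mol; that is a shift of +5.8 kcal/mol. Within the class, over 45 counted steps, shifts run from +5.2 kcal/mol to +7.0 kcal/mol in eight cases of ten, with a median of +5.9 kcal/mol; this step, one of those counted, lies inside that span. On a further step of the class, the reaction energy at B3LYP-D3(BJ)/def2-TZVP is estimated as the one at B3LYP-D3(BJ)/def2-SVP plus 5.9 kcal/mol, usually to within 1.1 kcal/mol, that span's farthest reach from its median; it is the shift's spread that the margin measures: how near either level comes to the true value is another matter. Worked on this step, -65.1 kcal/mol plus 5.9 kcal/mol makes -59.2 kcal/mol; at B3LYP-D3(BJ)/def2-TZVP the calculation gives -59.3 kcal/mol, a gap of 0.1 kcal/mol, inside the margin.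

How often such an estimate holds was counted on some computed cases of the class; for further cases it may hold less often.

For steps of this kind the more reliable ωB97M-V/def2-TZVP puts the reaction energy about 11 kcal/mol lower than B3LYP-D3(BJ)/def2-TZVP does, which would make it about -70 kcal/mol for this step.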